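`O=[C:5]=[C:4](Cl)Cl.C[C:9]#[C:2]C1OCCO1`

Notes to self: one saddle point, several levels. Start with the drawn atoms. C4 carries two chlorines and is double-bonded to C5, and C5 is the ketene carbon with the oxygen on it. On the alkyne, C9 carries a methyl group. C2 carries a ring with two oxygens in it, attached through the ring carbon that sits between those oxygens. The two ends of the triple bond therefore bear different groups. The reaction as drawn: `O=[C:5]=[C:4](Cl)Cl.C[C:9]#[C:2]C1OCCO1>>C[C:9]1=[C:2](C2OCCO2)[C:4](Cl)(Cl)[C:5]1=O`.

The step drawn here, read from left to right, is a [2+2] cycloaddition of a ketene with an alkyne to a cyclobutenone.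

Reading the labels across the arrow, C4-C2 is a new bond and C5-C9 is a new bond. C4-C5 drops to a single bond, and C9-C2 goes from triple to double. The product is a four-membered ring with a carbonyl oxygen, with two chlorines on one ring carbon, and with the methyl group and the oxygen-bearing ring at the two ends of the ring double bond.

The saddle point and the minima on both sides were optimised at B3LYP-D3(BJ)/def2-SVP in gas phase. Every other level in these notes is a single point on those geometries. How high is the barrier of this step, and how far does the number differ from level to level? And how far does the reaction energy differ?

Convention for these notes: what follows is electronic energy at B3LYP-D3(BJ)/def2-SVP in the gas phase, with each barrier counted from the complex of the two partners, wherever nothing else is named.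

Shifts come first, one functional after another. At B3LYP-D3(BJ)/def2-SVP, in electronic energy, the D3(BJ) dispersion term lowers the barrier, counted from the complex of the two partners, by 3.3 kcal/mol. Keeping that functional and changing the basis set, going from B3LYP-D3(BJ)/def2-SVP to B3LYP-D3(BJ)/6-31G(d)//B3LYP-D3(BJ)/def2-SVP, in electronic energy in the gas phase, lowers the barrier, counted from the complex of the two partners, by 2.2 kcal/mol. Next comes a new functional on that same basis set: going from B3LYP-D3(BJ)/def2-SVP to M06-2X/6-31G(d)//B3LYP-D3(BJ)/def2-SVP, in electronic energy in the gas phase, moves the barrier, counted from the complex of the two partners, by 1.0 kcal/mol: the two values count as about the same. The last functional appears with two basis sets. For the first of them, going from B3LYP-D3(BJ)/def2-SVP to ωB97X-D/6-311+G(d,p)//B3LYP-D3(BJ)/def2-SVP, in electronic energy in the gas phase, raises the barrier, counted from the complex of the two partners, by 2.1 kcal/mol. For the second, going from B3LYP-D3(BJ)/def2-SVP to ωB97X-D/def2-SVP//B3LYP-D3(BJ)/def2-SVP, in electronic energy in the gas phase, raises the barrier, counted from the complex of the two partners, by 2.1 kcal/mol.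

What are the barriers themselves? Keeping the structures of the saddle point and of the minima on both sides as B3LYP-D3(BJ)/def2-SVP gave them, the barrier in electronic energy above the complex of the two partners in the gas phase is 14.5 kcal/mol at B3LYP-D3(BJ)/def2-SVP, 17.8 kcal/mol at B3LYP/def2-SVP, 12.3 kcal/mol at B3LYP-D3(BJ)/6-31G(d), 15.5 kcal/mol at M06-2X/6-31G(d), 16.6 kcal/mol at ωB97X-D/6-311+G(d,p) and 16.6 kcal/mol at ωB97X-D/def2-SVP.

Now the other end of the path, where the four-membered ring has closed. The cyclobutenone side comes with a -53.4 kcal/mol reaction energy between the minima at the two ends of the path, in electronic energy at B3LYP-D3(BJ)/def2-SVP in the gas phase. Next in the same order of levels stands a -51.7 kcal/mol reaction energy between the minima at the two ends of the path, in electronic energy at B3LYP/def2-SVP//B3LYP-D3(BJ)/def2-SVP in the gas phase. The following two are a -56.0 kcal/mol reaction energy between the minima at the two ends of the path, in electronic energy at B3LYP-D3(BJ)/6-31G(d)//B3LYP-D3(BJ)/def2-SVP in the gas phase and a -56.6 kcal/mol reaction energy between the minima at the two ends of the path, in electronic energy at M06-2X/6-31G(d)//B3LYP-D3(BJ)/def2-SVP in the gas phase. For the remaining pair, the calculation has a -56.8 kcal/mol reaction energy between the minima at the two ends of the path, in electronic energy at ωB97X-D/6-311+G(d,p)//B3LYP-D3(BJ)/def2-SVP in the gas phase and a -59.7 kcal/mol reaction energy between the minima at the two ends of the path, in electronic energy at ωB97X-D/def2-SVP//B3LYP-D3(BJ)/def2-SVP in the gas phase.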